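Notes to self on the ring closure of the oxime `C/C=C/C=N\O`, starting from the reactant end, with every bond still as drawn.

With labels the reactant is `C/[CH:6]=[CH:7]/[CH:4]=[N:2]\O`. The chain runs C6, C7, C4, N2. A methyl group sits on C6 and a hydroxyl group sits on N2. Drawn bonds: C7-C6 is double, C4-C7 is single, C4-N2 is double. C6 and N2 are the two ends of the chain and have no bond between them.

The product is `C[CH:6]1[N:2](O)[CH:4]=[CH:7]1`, a four-membered ring. To get there, C6-N2 forms. C7-C6 drops to a single bond. C4-C7 rises to a double bond. C4-N2 drops to a single bond. So one new bond closes the ring, no bond breaks, and the two double bonds give way to one in the middle of the chain. At the transition state the reacting atoms form a ring of four atoms: C6, C7, C4 and N2.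

Questions to carry along the path. How long is C6-N2 at the start of the stretch in which the bonds change, and what does the energy look like there? Where on that stretch does the transition state lie? How high is the barrier? What is left to do at C6-N2 near the product end? Does the path run in one go or with a pause in it?

Conventions, so I do not mix things up later: bond orders are Wiberg bond orders in the IAO basis and charges are IAO charges. Also, energies are given in electronic energy at B3LYP-D3(BJ)/def2-SVP in the gas phase, unless something else is named, and a barrier is counted from the minimum at the reactant end of the path.

Walking the path now. The thing to look at in the molecule is the gap between the two chain ends. 1% into the stretch of the path in which the bonds change, the electronic energy at B3LYP-D3(BJ)/def2-SVP in the gas phase stands at 47.8 kcal/mol above the minimum at the reactant end of the path; C6-N2 is 2.47 Å long (bond order 0.15).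

Next thing to look at: where the new bond reaches its midpoint. In the calculation, C6-N2 is half changed at 42% of the stretch of the path in which the bonds change.

Then the position of the saddle point itself. On this path the transition state comes at 45% of that stretch. As a verdict on that position, judged by how far the bond changes have come, the transition state is central.

How high is it? The computed profile tops out with a 66.9 kcal/mol barrier in electronic energy above the minimum at the reactant end of the path at B3LYP-D3(BJ)/def2-SVP in the gas phase. Single points on the same geometries give a 67.0 kcal/mol barrier in electronic energy above the minimum at the reactant end of the path at ωB97M-V/def2-TZVP//B3LYP-D3(BJ)/def2-SVP in the gas phase.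

On the question of a pause, the path has a single stage.

Last, the product side of the saddle point, where the ring is closing and the thing to check is again the distance between C6 and N2 and its bond order. 94% into the stretch of the path in which the bonds change, the electronic energy at B3LYP-D3(BJ)/def2-SVP in the gas phase stands at 45.6 kcal/mol above the minimum at the reactant end of the path; C6-N2 is 1.79 Å long (bond order 0.86).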